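I read the drawing before anything else: `[Cl:5][C:1][Cl:9].CCOC(=O)C(C)(C)[C:6]#[CH:8]>>CCOC(=O)C(C)(C)[C:6]1=[CH:8][C@@:1]1([Cl:5])[Cl:9]`. C1 is the carbene carbon, and it carries two chlorines, Cl5 and Cl9. C8 is the alkyne end and carries one hydrogen. C6 is the inner alkyne carbon, and it carries a quaternary carbon with two methyl groups. Two bonds form, C1-C8 and C1-C6. C1 ends up joined to both alkyne carbons, and both chlorines stay on it.

Now the one change. In this reaction the quaternary carbon carries the ethoxycarbonyl group. In the partner reaction the alkyne is `[CH:8]#[C:6]C(C)(C)c1ccc(Br)cc1`, and the 4-bromophenyl group stands in that spot. I count from the reacting atoms. The varied group sits on no atom that gains a bond, but on a neighbour of one. It is two bonds away from C6, and the quaternary carbon stands between them.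

That leaves me with three questions. What does the swap do to the barrier? What do the two new bonds look like at each transition state? Where does each step end?

I start with the energy. What follows is electronic energy at ωB97M-V/def2-TZVP on geometries from B3LYP-D3(BJ)/def2-SVP in the gas phase wherever nothing else is named, with each barrier counted from the separated molecules. In the calculation, going from the 4-bromophenyl member to the ethoxycarbonyl member lowers the barrier in electronic energy above the separated molecules at ωB97M-V/def2-TZVP//B3LYP-D3(BJ)/def2-SVP in the gas phase by 1.2 kcal/mol, from 2.2 kcal/mol to 1.0 kcal/mol.

Next I go to the saddle points. The varied group hangs on the C6 side. The bond I ask about now is C1-C6, with C1-C8 beside it. C1-C6 at the transition state of the 4-bromophenyl member, 2.17 Å, is shorter than C1-C8, 2.61 Å. C1-C8 at the transition state of the ethoxycarbonyl member, 2.58 Å, is longer than C1-C6, 2.15 Å.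

How far have these bonds come? Bond orders are Wiberg bond orders in the IAO basis, at B3LYP-D3(BJ)/def2-SVP. At the transition state of the ethoxycarbonyl member, C1-C6 and C1-C8 are about equally far along. I set the two members side by side: the two members are about the same in the C1-C8 distance, the C1-C6 distance, the mean share of their change in bond order that the two forming bonds have made and the synchronicity, all at the transition state. On the position along the path, the transition state is early in both members.

Where does the step end? The reaction energy in electronic energy between the separate, relaxed molecules of the two sides at ωB97M-V/def2-TZVP//B3LYP-D3(BJ)/def2-SVP in the gas phase for the 4-bromophenyl member, -67.9 kcal/mol, and that for the ethoxycarbonyl member, -68.6 kcal/mol, are about the same.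

I look at the pair of barriers once more, from the geometry calculations themselves: the barrier in electronic energy above the separated molecules at B3LYP-D3(BJ)/def2-SVP in the gas phase for the 4-bromophenyl member, -3.1 kcal/mol, is higher than that for the ethoxycarbonyl member, -4.9 kcal/mol.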